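`COc1ccc(/[N:9]=[C:1](\C)[O:8][C:5](C)=O)cc1`

Let us begin with the bonds on the board. N9-C5 has to form and O8-C5 has to break. In the same step C1-O8 rises to a double bond and C1-N9 drops to a single bond. Both N9 and O8 are bonded to C1 in the reactant, `COc1ccc(/[N:9]=[C:1](\C)[O:8][C:5](C)=O)cc1`, and the acetyl group on O8 has to travel from one of these atoms to the other. On the left we draw C1 doubly bonded to N9 and singly bonded to O8. On the right, in `COc1ccc([N:9]([C:1](C)=[O:8])[C:5](C)=O)cc1`, the double bond stands between C1 and O8, and N9 carries two acetyl groups. The methoxy group stays on the ring, the ring stays on N9, and C1 and C5 each keep their methyl group.

The calculation has one saddle point for this shift. That saddle point and the minima on both sides were optimised at B3LYP-D3(BJ)/def2-SVP, and every other level here is a single point on those geometries. What do we want to know? How high is the saddle point above the reactant? What energy separates the two sides of the arrow? How far do these numbers differ from level to level?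

For everything on this board, the level is B3LYP-D3(BJ)/def2-SVP in the gas phase and the energies are given in electronic energy, unless something else is named; a barrier is counted from the reactant at its lowest located minimum. The calculation gives a barrier in electronic energy above the reactant at its lowest located minimum at B3LYP-D3(BJ)/def2-SVP in the gas phase that comes to 17.3 kcal/mol. Now we keep the structures and the basis set and change the functional. That single point yields a barrier in electronic energy above the reactant at its lowest located minimum at PBE0-D3(BJ)/def2-SVP//B3LYP-D3(BJ)/def2-SVP in the gas phase that comes to 16.9 kcal/mol. The next name on our list differs in functional and in basis set, and with it we write down a barrier in electronic energy above the reactant at its lowest located minimum at M06-2X/6-311+G(d,p)//B3LYP-D3(BJ)/def2-SVP in the gas phase that comes to 21.7 kcal/mol. The final entry in this column is a barrier in electronic energy above the reactant at its lowest located minimum at ωB97M-V/def2-TZVP//B3LYP-D3(BJ)/def2-SVP in the gas phase that comes to 19.7 kcal/mol.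

Now for the two ends of the arrow, taken in the same sequence of levels. We start the second column with a reaction energy in electronic energy between the separate, relaxed molecules of the two sides at B3LYP-D3(BJ)/def2-SVP in the gas phase that comes to -15.4 kcal/mol. Beside it goes a reaction energy in electronic energy between the separate, relaxed molecules of the two sides at PBE0-D3(BJ)/def2-SVP//B3LYP-D3(BJ)/def2-SVP in the gas phase that comes to -16.0 kcal/mol. Then comes a reaction energy in electronic energy between the separate, relaxed molecules of the two sides at M06-2X/6-311+G(d,p)//B3LYP-D3(BJ)/def2-SVP in the gas phase that comes to -13.4 kcal/mol. The column closes with a reaction energy in electronic energy between the separate, relaxed molecules of the two sides at ωB97M-V/def2-TZVP//B3LYP-D3(BJ)/def2-SVP in the gas phase that comes to -13.3 kcal/mol.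

What does each single point do to the barrier, set beside the level of the optimisation? We go down the list once again. For the first name, set against B3LYP-D3(BJ)/def2-SVP, PBE0-D3(BJ)/def2-SVP//B3LYP-D3(BJ)/def2-SVP moves the barrier, counted from the reactant at its lowest located minimum, by 0.4 kcal/mol, which counts as about the same, both in electronic energy in the gas phase. For the second name, set against B3LYP-D3(BJ)/def2-SVP, M06-2X/6-311+G(d,p)//B3LYP-D3(BJ)/def2-SVP raises the barrier, counted from the reactant at its lowest located minimum, by 4.3 kcal/mol, both in electronic energy in the gas phase. And for the third, set against B3LYP-D3(BJ)/def2-SVP, ωB97M-V/def2-TZVP//B3LYP-D3(BJ)/def2-SVP raises the barrier, counted from the reactant at its lowest located minimum, by 2.4 kcal/mol, both in electronic energy in the gas phase.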